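The bond that has to break in `COc1ccc([C@H:2]2[CH2:4][C:5](C(F)(F)F)=[N:3]2)cc1>>COc1ccc(/[CH:2]=[N:3]\[C:5](C(F)(F)F)=[CH2:4])cc1` is C4-C2, and no bond has to be made between atoms that start out apart. Other drawn orders shift as well. C4-C5 rises to a double bond. N3-C2 rises to a double bond. C5-N3 drops to a single bond.

Reading the drawing atom by atom: the reactant is a four-membered ring with one nitrogen and one double bond in it. C2 carries the methoxyphenyl group and one hydrogen. C4 is the methylene of the ring, bonded to C2 and C5. C5 carries the trifluoromethyl group and is double-bonded to N3. N3 is bonded to C2 as well. In the product the ring is gone: the chain runs from C2 through N3 and C5 to C4. There C4 is a methylene end, bonded to C5 and two hydrogens, and C2 keeps its one hydrogen. The methoxyphenyl group stays on C2 and the trifluoromethyl group stays on C5.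

As drawn, from left to right, this step is a four-electron ring opening of a 1-azetine.

Ground rules: energies are given in electronic energy at B3LYP-D3(BJ)/def2-SVP in the gas phase, unless something else is named, and a barrier is counted from the minimum at the reactant end of the path. For the bonds, bond orders are Wiberg bond orders in the IAO basis and charges are IAO charges.

C4-C2 is the bond to follow, from the ring at the reactant end of the path to the open chain at the product end. Where does the transition state lie? The transition state comes at 43% of the stretch of the path in which the bonds change. The bond to look at there is C4-C2: at 43% of the stretch of the path in which the bonds change the electronic energy at B3LYP-D3(BJ)/def2-SVP in the gas phase is 33.3 kcal/mol above the minimum at the reactant end of the path, with C4-C2 at 2.16 Å (bond order 0.52).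

How high is the climb to that point? The barrier comes out as a 33.3 kcal/mol barrier in electronic energy above the minimum at the reactant end of the path at B3LYP-D3(BJ)/def2-SVP in the gas phase. Beside it stands a 39.0 kcal/mol barrier in electronic energy above the minimum at the reactant end of the path at ωB97M-V/def2-TZVP//B3LYP-D3(BJ)/def2-SVP in the gas phase.

How far has the bond change come at the transition state? Judged by how far the bond change has come at the transition state, 48% (under 40% early, over 60% late), the transition state is central; the per cent of the stretch says where it lies on the way, which is another measure. And at what point of the stretch does C4-C2 reach its midpoint? C4-C2 is half changed at 44% of the stretch of the path in which the bonds change. Along the whole way, the path has a single stage.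

Then C4 and C2 again: at 97% of the stretch of the path in which the bonds change the electronic energy at B3LYP-D3(BJ)/def2-SVP in the gas phase is 6.2 kcal/mol above the minimum at the reactant end of the path, with C4-C2 at 2.63 Å (bond order 0.09). At 97% of that stretch the path is not yet at its end: the energy there lies 17.1 kcal/mol above the minimum at the product end of the path. The calculation finds a -10.9 kcal/mol reaction energy in electronic energy between the minima at the two ends of the path at B3LYP-D3(BJ)/def2-SVP in the gas phase.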